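At the reactant end of the path, before any bond has started to change, there is one molecule, and the step leads from it to one molecule: `Cc1cccc([C:2](=[O:5])[CH2:4][SiH:1](C)C)c1>>Cc1cccc([C:2]([O:5][SiH:1](C)C)=[CH2:4])c1`. As drawn, from left to right, this step is a 1,3-shift of a silyl group from carbon to oxygen.

What is the reactant? It is `Cc1cccc([C:2](=[O:5])[CH2:4][SiH:1](C)C)c1`, a ketone. C2 is the carbonyl carbon, doubly bonded to O5, and it has two carbon neighbours: a carbon of a benzene ring on one side and the methylene carbon C4 on the other. C4 holds two hydrogens and is bonded to Si1. Besides C4, Si1 carries two methyl groups and one hydrogen, so the silicon has four neighbours. O5 is bonded to C2 alone, and in this structure it has no bond to Si1.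

What is the product? It is `Cc1cccc([C:2]([O:5][SiH:1](C)C)=[CH2:4])c1`, a silyl enol ether. Here O5 stands between C2 and Si1. C2 and C4 are joined by a double bond, and C4 is a methylene end carrying its two hydrogens.

Which bonds change between these two structures? Si1-O5 forms. Si1-C4 breaks. C4-C2 rises to a double bond. C2-O5 drops to a single bond. The drawn structures thus hold one bond formed, one bond broken and two bonds that change their order. C4 and O5 are both neighbours of C2, so the silyl group passes between two atoms that are joined through C2.

What does the step carry at the reacting atoms? On Si1 stand the two methyl groups and the hydrogen, in the reactant and in the product alike. On C4 stand its two hydrogens, and no hydrogen changes its atom anywhere in the step. On C2 stands the benzene ring, in both structures. That ring has six carbon atoms and bears a methyl group of its own, in the meta position to C2, with one ring carbon between the two substituted ring carbons.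

How high is the saddle point between these two structures, and how far have Si1-O5 and Si1-C4 come there?

At B3LYP-D3(BJ)/def2-SVP in the gas phase: electronic energies, counted from the minimum at the reactant end of the path; a bond's progress is the share made of its change in Wiberg bond order between the path's two ends. 30.7 kcal/mol is the barrier, -7.0 kcal/mol the reaction energy. The saddle point has Si1-O5 at 1.96 Å (bond order 0.43) and Si1-C4 at 2.25 Å (bond order 0.40). 55%: so far, on the mean, the two forming and breaking bonds have come at the saddle point; over 56 steps of the class, computed alike, the median is 54%, and the middle eight tenths run from 52% to 55%: this step lies at the upper edge of that span, within a point of its end. Up to a reaction energy of -7.7 kcal/mol, their median, these steps make up the more downhill half, with saddle points at a median of 54%; the other half at 54%: within a point of each other: in this class the two halves do not part; this step is of the less downhill half. Beside two other classes computed alike, from the most downhill on, each with its median reaction energy and the median of how far the bonds have come at its saddle points: 88 steps of the kind an allylboration of an aldehyde: -35.9 kcal/mol, 38%; this step's own class, 56 steps: -7.7 kcal/mol, 54%; 509 steps of the kind a Cope rearrangement: -2.0 kcal/mol, 49%. On a next step of this step's class allow for 2 points to either side of the class's median: eight of ten or more of its steps lie within that.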